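`C/[CH:3]=[C:8](/O)[N:4](N)[C:9](=O)O`

Four atoms make the ring in which everything happens at the saddle point: C3, C8, N4 and C9. Before any energy is quoted, a sceptic wants to know what these atoms do. The reactant `C/[CH:3]=[C:8](/O)[N:4](N)[C:9](=O)O` carries a carboxyl group, with C9 as its carbon, on N4. N4 is joined to C8, and C8 holds a double bond to C3, the carbon that bears the methyl group. In the product `C[CH:3]([C:9](=O)O)/[C:8](O)=[N:4]/N` the carboxyl group stands on C3. So N4-C9 breaks and C9-C3 forms, while C8-C3 drops to a single bond and N4-C8 rises to a double bond. The carboxyl carbon passes from nitrogen to carbon across the C8 atom that links them.

What has to be fixed before a barrier means anything? The convention comes in its own sentence: energies are given in electronic energy at B3LYP-D3(BJ)/def2-SVP in the gas phase, unless something else is named, and a barrier is counted from the minimum at the reactant end of the path. The saddle point and the minima on both sides were optimised at that level, and each further level is a single point on those structures.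

Two questions are then open. How much does the height of this saddle point depend on the level chosen? And how much does the reaction energy?

The shifts come before the heights. Taking the next level by name, set against B3LYP-D3(BJ)/def2-SVP, M06-2X/def2-TZVP//B3LYP-D3(BJ)/def2-SVP raises the barrier, counted from the minimum at the reactant end of the path, by 2.5 kcal/mol, both in electronic energy in the gas phase. For the remaining level, set against B3LYP-D3(BJ)/def2-SVP, ωB97M-V/def2-TZVP//B3LYP-D3(BJ)/def2-SVP moves the barrier, counted from the minimum at the reactant end of the path, by 0.5 kcal/mol, which counts as about the same, both in electronic energy in the gas phase.

Now the heights themselves, in the same order of levels. The geometry's own level yields a barrier of 49.3 kcal/mol in electronic energy above the minimum at the reactant end of the path at B3LYP-D3(BJ)/def2-SVP in the gas phase. The single point that comes next puts a barrier of 51.8 kcal/mol in electronic energy above the minimum at the reactant end of the path at M06-2X/def2-TZVP//B3LYP-D3(BJ)/def2-SVP in the gas phase on the same step. The last of the three levels returns a barrier of 49.8 kcal/mol in electronic energy above the minimum at the reactant end of the path at ωB97M-V/def2-TZVP//B3LYP-D3(BJ)/def2-SVP in the gas phase.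

What of the two ends of the path, where the carboxyl group rests on N4 or on C3? The starting level has a -5.6 kcal/mol reaction energy in electronic energy between the minima at the two ends of the path at B3LYP-D3(BJ)/def2-SVP in the gas phase. The second level assigns the step a -6.5 kcal/mol reaction energy in electronic energy between the minima at the two ends of the path at M06-2X/def2-TZVP//B3LYP-D3(BJ)/def2-SVP in the gas phase. The computed value at the third level is a -8.9 kcal/mol reaction energy in electronic energy between the minima at the two ends of the path at ωB97M-V/def2-TZVP//B3LYP-D3(BJ)/def2-SVP in the gas phase.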